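Which bonds have to be made and broken in `[CH:4]#[N+:1][S-:5].Cc1cccc([C:6](C)=[O:7])c1>>Cc1cccc([C@:6]2(C)[S:5][N:1]=[CH:4][O:7]2)c1`? As drawn, from left to right, this step is a 1,3-dipolar cycloaddition of a nitrile sulfide to a carbonyl group. C4-O7 and S5-C6 have to form, no pair of atoms comes apart outright, O7-C6 drops to a single bond, and C4-N1, triple on the left, is double on the right. What are the molecules? On the left stands the nitrile sulfide `[CH:4]#[N+:1][S-:5]`, a chain of three heavy atoms, C4, N1 and S5, with a formal plus charge on N1 and a formal minus charge on S5. Its partner `C[C:6](=[O:7])c1cccc(C)c1` is a ketone, with C6 as the carbonyl carbon and O7 as the carbonyl oxygen. What sits at the reacting atoms? C4 bears one hydrogen. C6 bears a methyl group and a benzene ring, and that ring has a second methyl group meta to C6. And on the right? You find one molecule, `Cc1cccc([C@@:6]2(C)[O:7][CH:4]=[N:1][S:5]2)c1`, a five-membered ring made of C6, S5, N1, C4 and O7, with no formal charge on any atom. C6 is a stereocentre there, and the drawing gives one configuration. You count two molecules on the left and one on the right. Throughout this class two molecules become one; the level is B3LYP-D3(BJ)/def2-SVP in the gas phase, for geometries and harmonic frequencies too; the two reaction energies told here are taken between the separate, relaxed molecules of the two sides, as the product side's energy less the reactant side's. A correction of +4.0 kcal/mol leads from this step's reaction energy of -29.2 kcal/mol in electronic energy to -25.2 kcal/mol with zero-point energy. The correction is a change in zero-point energy, the energy that every vibration keeps even at absolute zero: where two molecules join, part of their translation and rotation turns into new vibrations, which add to the product side's zero-point energy. Over all 22,029 computed steps in which two molecules become one, whatever their class, none larger than 28 non-hydrogen atoms, around a median of +4.5 kcal/mol, four in five of the corrections lie from +3.4 kcal/mol to +5.6 kcal/mol; so a step of no known class is estimated by its electronic reaction energy plus 4.5 kcal/mol, with 1.1 kcal/mol as the margin. That margin comes from the classes counted, most of them cycloadditions, and holds less often outside them. In this one class 63 steps are counted: median correction +3.7 kcal/mol, four fifths of them between +3.1 kcal/mol and +4.6 kcal/mol; this step's own correction lies inside that range. The class's rule gives a further step's reaction energy with zero-point energy as its electronic reaction energy plus 3.7 kcal/mol, give or take 0.9 kcal/mol, that range's farthest reach from its median; both margins are on the correction between the two kinds of energy, neither on the level's own error. On this step the coarser rule gives -24.7 kcal/mol against -25.2 kcal/mol computed: 0.5 kcal/mol apart, inside the coarser rule's margin of 1.1 kcal/mol. By the class's median, -29.2 kcal/mol plus 3.7 kcal/mol, the estimate for this step is -25.5 kcal/mol: a gap of 0.3 kcal/mol to the computed -25.2 kcal/mol, inside the class's margin of 0.9 kcal/mol; on this step the class's rule is the closer of the two.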